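`N#CC/[CH:1]=[CH:3]/[CH2:6][B:7](Cl)Cl>>N#CC[C@H:1]([CH:3]=[CH2:6])[B:7](Cl)Cl`

`Cl[B:7](Cl)[CH2:6]/[CH:3]=[CH:1]/c1ccco1>>Cl[B:7](Cl)[C@@H:1](c1ccco1)[CH:3]=[CH2:6]`

One class holds both reactions shown: taken from left to right as drawn, either one is a 1,3-borotropic shift of an allylboron compound.

Both the cyanomethyl member and the 2-furyl member have the same core: a chain of three carbons, C1, C3 and C6, and a boron atom, B7, carrying two chlorines. The left-hand side of each reaction is an alkene with boron on the chain end C6. The right-hand side is an isomer of it, an alkene with a methylene end at C6. B7-C1 forms and B7-C6 breaks. C3-C1 drops to a single bond, and C6-C3 rises to a double bond. One group separates the two members, and it stands on C1. In the cyanomethyl member it is a methylene carbon carrying a cyano group. In the 2-furyl member it is a five-membered ring of four carbons and one oxygen, joined to C1 through the ring carbon next to the oxygen. That group stands directly on an atom whose bonds change, on both sides of the arrow. On the left-hand side its carbon C1 is three bonds away from B7. On the right-hand side C1 holds B7, a hydrogen, C3 and the group.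

Structures are not part of the comparison: reactants and products are those of B3LYP-D3(BJ)/def2-SVP, and so are the harmonic frequencies; lower means more negative or less positive, and a lower member is named only where the two differ by more than 1.0 kcal/mol; neither the level nor the medium changes: each number is a reaction energy at B3LYP-D3(BJ)/def2-SVP in the gas phase; for both members the reaction energy is taken between the reactant and the product, each at its lowest located minimum, right-hand side less left-hand side; free energy is meant at 298.15 K, with each molecule as an ideal gas at 1 atm.

In electronic energy the reaction energy of the cyanomethyl member is 1.7 kcal/mol and that of the 2-furyl member 8.8 kcal/mol; the two differ by 7.1 kcal/mol, with the cyanomethyl member the lower.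

In free energy the cyanomethyl member shows a reaction energy of 2.8 kcal/mol, the 2-furyl member one of 8.4 kcal/mol, so that the cyanomethyl member lies 5.6 kcal/mol lower.

Subtracting the cyanomethyl member's reaction energy from the 2-furyl member's gives the energy of a formal exchange: the 2-furyl member's reaction forwards, the cyanomethyl member's backwards.

On going from electronic energy to free energy the reaction energy of the cyanomethyl member shifts by +1.1 kcal/mol, the one of the 2-furyl member by -0.4 kcal/mol: the difference goes from +7.1 kcal/mol to +5.6 kcal/mol, a change of 1.5 kcal/mol.

For 128 counted pairs from 93 reactions of the class, the median shift of a reaction energy is 0.7 kcal/mol in size, the median change of a difference 1.3 kcal/mol; eight in ten differences change by 2.0 kcal/mol or less; of 103 pairs with a lower member in electronic energy, that member is still the lower in free energy in 96, the other one in none, and the call is too close in 7; this pair was itself counted for the class.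

In the case of one more pair from this class, carry the difference in electronic energy over unchanged; eight times out of ten the difference in free energy lies within 2.0 kcal/mol of that; of the 103 ranked pairs the ranking survives in 96; for a single reaction energy the median shift, 0.7 kcal/mol, is not above the 1.3 kcal/mol by which a difference changes; agreement between the two settings is counted; the accuracy of the harmonic treatment is a separate matter.

This pair: a change of 1.5 kcal/mol in the difference, within the 2.0 kcal/mol that covers eight pairs in ten; in electronic energy as in free energy, the lower reaction energy belongs to the cyanomethyl member.

How often such an estimate holds was counted on some computed cases of the class; for further cases it may hold less often.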